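Start with what the drawing allows. The step as drawn is `CC(C)C[C:5](/[CH:1]=[C:9](/C)[O:7][CH:4]=O)=[O:6]>>CC(C)C/[C:5](=[CH:1]/[C:9](C)=[O:7])[O:6][CH:4]=O`. On the left, C5 carries an isobutyl group and the carbonyl oxygen O6, and it is joined to C1, which bears one hydrogen. C1 is double-bonded to C9, and C9 carries a methyl group and O7. O7 holds the formyl group, whose carbon is C4. On the right, the formyl group stands on O6. So O6-C4 forms and O7-C4 breaks. C5-C1 rises to a double bond, C1-C9 drops to a single bond, C9-O7 rises to a double bond and O6-C5 drops to a single bond.

As drawn, from left to right, this step is a 1,5-shift of an acyl group between the two oxygens of an enol ester of a 1,3-dicarbonyl compound.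

What can the structures not tell us? They give no height for the saddle point, and no energy gap between the two sides. A sceptic has a further question: how much of any such number belongs to the level that produced it? The saddle point and the minima on both sides were optimised at B3LYP-D3(BJ)/def2-SVP, and each other level here is a single point on those geometries.

Unless something else is named, an energy here is an electronic energy at B3LYP-D3(BJ)/def2-SVP in the gas phase, and a barrier is counted from the reactant at its lowest located minimum. For this step, the calculation gives a barrier of 10.2 kcal/mol in electronic energy above the reactant at its lowest located minimum at B3LYP-D3(BJ)/def2-SVP in the gas phase. Between the two sides it finds a reaction energy of -0.9 kcal/mol in electronic energy between the separate, relaxed molecules of the two sides at B3LYP-D3(BJ)/def2-SVP in the gas phase.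

What happens to these numbers when the basis set alone is changed? On those geometries, the step has a barrier of 10.2 kcal/mol in electronic energy above the reactant at its lowest located minimum at B3LYP-D3(BJ)/def2-TZVP//B3LYP-D3(BJ)/def2-SVP in the gas phase. The two sides stand at a reaction energy of -0.7 kcal/mol in electronic energy between the separate, relaxed molecules of the two sides at B3LYP-D3(BJ)/def2-TZVP//B3LYP-D3(BJ)/def2-SVP in the gas phase. In electronic energy in the gas phase, the change from B3LYP-D3(BJ)/def2-SVP to B3LYP-D3(BJ)/def2-TZVP//B3LYP-D3(BJ)/def2-SVP moves the barrier, counted from the reactant at its lowest located minimum, by 0.1 kcal/mol, which counts as about the same.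

And what does B3LYP/6-31G(d) report? Here the step has a barrier of 9.3 kcal/mol in electronic energy above the reactant at its lowest located minimum at B3LYP/6-31G(d)//B3LYP-D3(BJ)/def2-SVP in the gas phase. For the two sides there is a reaction energy of -1.0 kcal/mol in electronic energy between the separate, relaxed molecules of the two sides at B3LYP/6-31G(d)//B3LYP-D3(BJ)/def2-SVP in the gas phase. In electronic energy in the gas phase, the change from B3LYP-D3(BJ)/def2-SVP to B3LYP/6-31G(d)//B3LYP-D3(BJ)/def2-SVP moves the barrier, counted from the reactant at its lowest located minimum, by 1.0 kcal/mol, which counts as about the same.

Two further levels come as a pair, one name with two basis sets, and each has to be asked separately. With the first, the step has a barrier of 12.0 kcal/mol in electronic energy above the reactant at its lowest located minimum at ωB97X-D/6-311+G(d,p)//B3LYP-D3(BJ)/def2-SVP in the gas phase. Its two sides stand at a reaction energy of -0.7 kcal/mol in electronic energy between the separate, relaxed molecules of the two sides at ωB97X-D/6-311+G(d,p)//B3LYP-D3(BJ)/def2-SVP in the gas phase. In electronic energy in the gas phase, the change from B3LYP-D3(BJ)/def2-SVP to ωB97X-D/6-311+G(d,p)//B3LYP-D3(BJ)/def2-SVP raises the barrier, counted from the reactant at its lowest located minimum, by 1.7 kcal/mol. With the second, the calculation arrives at a barrier of 11.9 kcal/mol in electronic energy above the reactant at its lowest located minimum at ωB97X-D/def2-TZVP//B3LYP-D3(BJ)/def2-SVP in the gas phase. The two sides come to a reaction energy of -0.7 kcal/mol in electronic energy between the separate, relaxed molecules of the two sides at ωB97X-D/def2-TZVP//B3LYP-D3(BJ)/def2-SVP in the gas phase. In electronic energy in the gas phase, the change from B3LYP-D3(BJ)/def2-SVP to ωB97X-D/def2-TZVP//B3LYP-D3(BJ)/def2-SVP raises the barrier, counted from the reactant at its lowest located minimum, by 1.6 kcal/mol.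

One name remains to be checked, and what does it report? The step there has a barrier of 13.2 kcal/mol in electronic energy above the reactant at its lowest located minimum at M06-2X/6-31G(d)//B3LYP-D3(BJ)/def2-SVP in the gas phase. For the two sides, the figure is a reaction energy of -0.9 kcal/mol in electronic energy between the separate, relaxed molecules of the two sides at M06-2X/6-31G(d)//B3LYP-D3(BJ)/def2-SVP in the gas phase. In electronic energy in the gas phase, the change from B3LYP-D3(BJ)/def2-SVP to M06-2X/6-31G(d)//B3LYP-D3(BJ)/def2-SVP raises the barrier, counted from the reactant at its lowest located minimum, by 3.0 kcal/mol.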